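`[BH3-:6][NH3+:7].Cc1ccc(C[CH:1]=[O:8])cc1`

H7-O8 and H6-C1 form in this reaction, H7-N7 and B6-H6 break, and C1-O8 drops to a single bond. The reaction as drawn, with its labels, is `[BH3-:6][NH3+:7].Cc1ccc(C[CH:1]=[O:8])cc1>>[BH2:6][NH2:7].Cc1ccc(C[CH2:1][OH:8])cc1`. On the left stands ammonia borane, `[BH3-:6][NH3+:7]`, a molecule with two heavy atoms, boron B6 and nitrogen N7, joined to each other. It is drawn with a formal negative charge on B6 and a formal positive charge on N7. Each of these two atoms carries three hydrogens: H6 is one of those on B6, H7 is one of those on N7, and the other four hydrogens stay on their atoms. Its partner is the aldehyde `Cc1ccc(C[CH:1]=[O:8])cc1`. The carbonyl carbon C1 bears one hydrogen and a methylene group, and the carbonyl oxygen O8 is bonded to C1 alone. The methylene group links C1 to a six-membered benzene ring, and a methyl group stands on that ring at the para position, opposite the link. On the right stand two molecules. One is aminoborane, `[BH2:6][NH2:7]`, in which B6 and N7 remain joined, each with two hydrogens, and which is drawn with no formal charges. The other is the primary alcohol `Cc1ccc(C[CH2:1][OH:8])cc1`. In the alcohol, C1 bears two hydrogens, the former H6 and the hydrogen it already carried in the aldehyde, and O8 is now the oxygen of a hydroxyl group that holds the former H7. The methylene group still stands next to C1, and the benzene ring and its para methyl group pass into the alcohol unchanged. No carbon-carbon bond is made or broken anywhere in the drawing, and all of these changes are drawn as one step.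

This reaction's class has a card, which rests on 43 reactions of our own computing; each is, as drawn, a transfer of two hydrogens from an amine borane to a carbonyl group, and has a path that joins its two ends; all of them pair ammonia borane or an amine borane with an aliphatic aldehyde; this reaction, of which the same holds, is not among them. The level is ωB97M-V/def2-TZVP//B3LYP-D3(BJ)/def2-SVP in the gas phase, the energies are electronic, and a barrier counts from the separated molecules. The card's median barrier, 2.9 kcal/mol, serves as the estimate for this reaction; eight of ten of the card's barriers lie between 0.8 kcal/mol and 5.4 kcal/mol. As an estimate for a member left out, the median of the others has a mean absolute error of 1.8 kcal/mol; for 65% of the members it lies within two kcal/mol. Computed for this reaction itself, the barrier is 1.7 kcal/mol. This barrier lies inside the span in which eight of ten of the card's barriers lie. The estimate missed by 1.2 kcal/mol, too high; that is smaller than the card's mean error of 1.8 kcal/mol. At the saddle point, H7-O8 measures 1.33 Å to 1.41 Å in eight of ten of the card's reactions; the estimate, their median, is 1.38 Å, the calculated length 1.37 Å, 0.01 Å apart; H6-C1 measures 1.36 Å to 1.42 Å in eight of ten of the card's reactions; the estimate, their median, is 1.39 Å, the calculated length 1.37 Å, 0.02 Å apart; H7-N7 measures 1.13 Å to 1.16 Å in eight of ten of the card's reactions; the estimate, their median, is 1.14 Å, the calculated length 1.15 Å, 0.01 Å apart; B6-H6 measures 1.35 Å to 1.38 Å in eight of ten of the card's reactions; the estimate, their median, is 1.37 Å, the calculated length 1.38 Å, 0.01 Å apart. The two forming bonds are equally long to within 0.03 Å, in the estimate and in the calculation. By how far its bonds have changed, this is an early transition state.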